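`CC(=O)N(C)[CH2:4][CH2:8][Se@@:5](C)=[O:6]`

Two neighbouring methylene carbons carry the functional groups of the reactant: C4 is bonded to the nitrogen of a tertiary amide, and C8 is bonded to the selenium atom Se5. The reaction as drawn is `CC(=O)N(C)[CH2:4][CH2:8][Se@@:5](C)=[O:6]>>CC(=O)N(C)[CH:4]=[CH2:8].C[Se:5][OH:6]`. The step drawn here, read from left to right, is a selenoxide syn elimination. The amide nitrogen bears an acetyl group and a methyl group besides C4, and both groups appear unchanged in the alkene product. C4 carries two hydrogens in the reactant, and the one named H4 is the hydrogen that reacts. C8 also carries two hydrogens, neither of them labelled, and its other two bonds go to C4 and Se5. Selenium Se5 bears three groups: C8, a methyl group and the oxygen O6, drawn doubly bonded, and the drawing fixes a configuration at this stereocentre. O6 has no other partner in the reactant. The atoms that react are C4, C8, Se5, O6 and H4. Two bonds break and one forms. H4-C4 breaks, and C8-Se5 breaks. H4-O6 is the new bond, and it links the hydrogen taken from C4 to the oxygen on selenium. C4-C8 rises to a double bond, and Se5-O6 drops to a single bond. The reactant separates into two molecules: `[CH2:8]=[CH:4]N(C)C(C)=O`, in which the nitrogen stands on the new carbon-carbon double bond, with one hydrogen on C4 and a terminal methylene end at C8, and `C[Se:5][OH:6]`, in which Se5 keeps its methyl group and O6 now bears the former H4. Gas phase, electronic energies, barriers from the reactant at its lowest located minimum; the geometries come from B3LYP-D3(BJ)/def2-SVP. At B3LYP/def2-SVP this step's barrier is 18.1 kcal/mol, at B3LYP-D3(BJ)/def2-SVP 18.0 kcal/mol: a move by -0.1 kcal/mol. Its class, 35 steps computed alike, has a median of +0.6 kcal/mol for that change, with eight of ten from -0.1 kcal/mol to +0.9 kcal/mol: this step lies at the lower edge of that span. What to allow for on a next step of this class computed alike: 0.7 kcal/mol around the barrier at B3LYP/def2-SVP with the class's median added, as in eight of ten or more of these steps. On this step itself 18.1 kcal/mol with the median added gives 18.7 kcal/mol, 0.7 kcal/mol from the 18.0 kcal/mol at B3LYP-D3(BJ)/def2-SVP: within that allowance; taken as it is, the barrier at B3LYP/def2-SVP misses that at B3LYP-D3(BJ)/def2-SVP by 0.1 kcal/mol; this step is itself among the 35 steps counted.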